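`C[C:5]1=[C:6](C2OCCO2)[C:9](=[O:3])[C:4](=[O:7])[O:10]1`

The bonds to watch are O10-C4 and C4-C9, in the reaction as drawn: `C[C:5]1=[C:6](C2OCCO2)[C:9](=[O:3])[C:4](=[O:7])[O:10]1>>C[C:5]([C:6](C1OCCO1)=[C:9]=[O:3])=[O:10].[C-:4]#[O+:7]`. The step drawn here, read from left to right, is a loss of carbon monoxide from a furan-2,3-dione to an alpha-oxoketene. The reactant is a five-membered ring of four carbons and one oxygen. C4 is a lactone carbonyl carbon: it carries O7 as its carbonyl oxygen and is tied to the ring oxygen O10 on one side and to C9 on the other. C9 is a ketone carbon carrying O3. C5 bears a methyl group, is joined to O10 and stands in a double bond to C6. C6 bears a dioxolane ring, attached through the carbon between that ring's two oxygens, and is joined to C9. O10-C4 and C4-C9 both break in this step. The ring opens and C4 leaves with O7 as carbon monoxide, `[C-:4]#[O+:7]`, where C4-O7 is a triple bond. The other product is the open-chain `C[C:5](=[O:10])[C:6](=[C:9]=[O:3])C1OCCO1`. In it O10-C5 rises to a double bond, which makes C5 an acetyl carbonyl carbon. C6-C5 drops to a single bond. C9-C6 rises to a double bond, and C9 is now the ketene carbon. The two barriers are taken from the reactant at its lowest located minimum; one level serves throughout, B3LYP-D3(BJ)/def2-SVP, for geometries and harmonic frequencies too; free energies are for an ideal gas at 1 atm, 298.15 K; in this class one molecule passes through the saddle point. To the electronic barrier are added the changes in zero-point energy and thermal enthalpy and the entropy term, which is minus the temperature times the change in entropy. The electronic barrier of this step, 29.9 kcal/mol, becomes 27.7 kcal/mol in free energy: the correction amounts to -2.2 kcal/mol. One molecule keeps its translation and nearly all its rotation: the entropy term alone comes to -0.1 kcal/mol. -4.1 kcal/mol is the median correction over 337 of the class's steps, and -4.5 kcal/mol to -3.2 kcal/mol holds four in five of them; the step told here lies over that range. On a further step of the class take 4.1 kcal/mol off the electronic barrier and keep a margin of 0.9 kcal/mol: that held in at least four of five counted steps. Tried on this step: 29.9 kcal/mol with 4.1 kcal/mol taken off comes to 25.8 kcal/mol; the calculation gives 27.7 kcal/mol: 1.9 kcal/mol off, outside the margin.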